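`O=[C:7]=[CH:2]Cl.C[Si](C)(C)OC[CH:4]=[O:3]>>C[Si](C)(C)OC[C@@H:4]1[C@@H:2](Cl)[C:7](=O)[O:3]1`

`O=[C:7]=[CH:2]F.C[Si](C)(C)OC[CH:4]=[O:3]>>C[Si](C)(C)OC[C@H:4]1[C@H:2](F)[C:7](=O)[O:3]1`

The two reactions drawn here belong to one class: read from left to right, each is a [2+2] cycloaddition of a ketene with a carbonyl compound to a beta-lactone.

Both reactions use the same aldehyde. Its carbonyl carbon C4 is double-bonded to O3 and carries a hydrogen and a methylene group, and that methylene holds an oxygen capped by a trimethylsilyl group. This silyl ether side chain takes no part in the bond changes. In the ketene, C7 is the central carbon, double-bonded to its own oxygen and to C2, and C2 carries one hydrogen. Two bonds form: C2-C4 and C7-O3. C2-C7 drops to a single bond, and C4-O3 drops to a single bond. The oxygen on C7 stays there as a carbonyl oxygen. The one group that is changed is the halogen on C2: chlorine in the chloro member, fluorine in the fluoro member. It sits directly on C2, one end of the new C2-C4 bond. Each member gives a beta-lactone, a four-membered ring with a carbonyl group in it. In each product, C2 bears the halogen and a hydrogen, and C4 bears the side chain and a hydrogen.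

No lower barrier is named where the two lie within 1.0 kcal/mol; one set of geometries, from B3LYP-D3(BJ)/def2-SVP, serves both kinds of energy, and the harmonic frequencies come from there too; the level and the medium stay the same throughout: B3LYP-D3(BJ)/def2-SVP, in the gas phase; a barrier means, for both members, the height above the separated molecules; zero-point-corrected means that the zero-point energy of the harmonic vibrations is added to the electronic energy.

In electronic energy the barrier is 10.3 kcal/mol for the chloro member and 5.6 kcal/mol for the fluoro member; between the two lies a gap of 4.7 kcal/mol, the fluoro member being the lower.

The barriers in the zero-point-corrected energy are 12.1 kcal/mol for the chloro member and 7.5 kcal/mol for the fluoro member: the fluoro member has the lower one, by 4.6 kcal/mol.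

Going from electronic energy to the zero-point-corrected energy, the barrier of the chloro member moves by +1.8 kcal/mol, that of the fluoro member by +1.9 kcal/mol; the fluoro member's barrier less the chloro member's makes a gap of -4.7 kcal/mol before the change and of -4.6 kcal/mol after, a move of 0.1 kcal/mol.

Across 461 counted pairs of 357 reactions in this class, by size, the median move is 1.6 kcal/mol for a barrier and 0.1 kcal/mol for a gap, and eight gaps of ten move by 0.3 kcal/mol or less; the order that is called in electronic energy, in 338 pairs, stands in the zero-point-corrected energy in 333, is turned round in none and is too close to call in 5; the count holds this pair too.

If a further pair of this class is in question, the gap in electronic energy carries over to the zero-point-corrected energy as it is, within 0.3 kcal/mol in eight cases of ten; a single barrier is another matter: its median move, 1.6 kcal/mol, is at least twice the gap's, 0.1 kcal/mol; these numbers leave aside how near the harmonic treatment comes to the truth.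

Worked on this pair: a move of 0.1 kcal/mol, within the 0.3 kcal/mol that eight of ten keep; the pair's order holds: the fluoro member has the lower barrier in electronic energy and in the zero-point-corrected energy.

How often such an estimate holds was counted on some computed cases of the class; for further cases it may hold less often.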